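Read as drawn, the first reactant `[CH:4]#[N+:2][CH2-:8]` is a chain of three heavy atoms: a methine carbon C4, a nitrogen N2 bearing the formal positive charge, and a methylene carbon C8 bearing the formal negative charge. Neither carbon end carries anything but hydrogen. The second reactant `CCS[CH:5]=[CH2:9]` is an alkene whose carbon C5 bears an ethylthio group, while C9 is an unsubstituted methylene end. In the product `CCS[C@H:5]1[CH:4]=[N:2][CH2:8][CH2:9]1` the C4-C5 bond forms and the C8-C9 bond forms. The alkene bond C5-C9 drops to a single bond, and the triple bond C4-N2 drops to a double bond. The drawn product is a five-membered ring with the sulfur substituent on the carbon next to the imine carbon.

From the structures alone, the forecaster reasoned that a three-atom chain of this charged kind should be very reactive toward an alkene. It thought that sulfur would feed electron density into the double bond, and that this would weaken the attraction to a partner it judged to be rich in electrons itself. The barrier was therefore expected to sit slightly above that of a plain alkene. For the energy of reaction, the forecaster argued that an alkene pi bond and a high-energy charged chain would be exchanged for two carbon-carbon single bonds and an ordinary imine, so that much energy should be released.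

Any figure needs a convention: what follows is electronic energy at ωB97M-V/def2-TZVP on geometries from B3LYP-D3(BJ)/def2-SVP in the gas phase wherever nothing else is named, with each barrier counted from the separated molecules. On that footing the saddle point stands as a 6.6 kcal/mol barrier in electronic energy above the separated molecules at ωB97M-V/def2-TZVP//B3LYP-D3(BJ)/def2-SVP in the gas phase. The blind forecast of 8.0 kcal/mol for the barrier in electronic energy above the separated molecules at ωB97M-V/def2-TZVP//B3LYP-D3(BJ)/def2-SVP in the gas phase was 1.4 kcal/mol too high, which counts as a hit. Regarding the two sides of the equation, the blind forecast of -65.0 kcal/mol for the reaction energy in electronic energy between the separate, relaxed molecules of the two sides at ωB97M-V/def2-TZVP//B3LYP-D3(BJ)/def2-SVP in the gas phase was 11.2 kcal/mol too high.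

The same saddle point can be quoted in other kinds of energy. For the vibrational ground level, going from electronic energy to electronic energy with zero-point energy at B3LYP-D3(BJ)/def2-SVP in the gas phase raises the barrier, counted from the separated molecules, by 1.5 kcal/mol. The enthalpy of activation is the difference in heat content between the saddle point and the reactants, that is, the electronic difference with zero-point and thermal terms added. For this quantity, going from electronic energy to enthalpy at B3LYP-D3(BJ)/def2-SVP in the gas phase moves the barrier, counted from the separated molecules, by 0.8 kcal/mol, which counts as about the same. The next quantity in the series is a 19.9 kcal/mol barrier in free energy (harmonic, 1 atm) above the separated molecules at ωB97M-V/def2-TZVP//B3LYP-D3(BJ)/def2-SVP in the gas phase. A different handling of the soft vibrations yields a 20.3 kcal/mol barrier in free energy (low modes after Grimme, 1 atm) above the separated molecules at ωB97M-V/def2-TZVP//B3LYP-D3(BJ)/def2-SVP in the gas phase. Changing the standard state as well leaves an 18.4 kcal/mol barrier in free energy (low modes after Grimme, 1 M) above the separated molecules at ωB97M-V/def2-TZVP//B3LYP-D3(BJ)/def2-SVP in the gas phase.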